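`C[N+:4](C)(C)[N-:2][C:8](=[O:3])[c:6]1cccnc1`

Take C6-N2, C6-C8 and N2-N4: which of them has to be made and which broken in this reaction, `C[N+:4](C)(C)[N-:2][C:8](=[O:3])[c:6]1cccnc1>>C[N:4](C)C.c1cnc[c:6]([N:2]=[C:8]=[O:3])c1`? As drawn, from left to right, this step is a Curtius-type rearrangement of an N-acyl aminimide, the carbon group passing from the acyl carbon to nitrogen as the tertiary amine leaves. You make C6-N2, and you break C6-C8 and N2-N4. What do you have on the left? A single molecule, built on a six-membered pyridine ring. C6 is a ring carbon with one further ring carbon between it and the ring nitrogen, and it bears no hydrogen. Its substituent is the acyl carbon C8, which has a double bond to O3 and a single bond to N2. And N2? It bears no hydrogen, its two neighbours are C8 and N4, and it carries a formal minus charge. N4 carries a formal plus charge and has three methyl groups as well as N2 around it. What do you get on the right? Two neutral molecules. One is trimethylamine, with N4 as its nitrogen. The other is the isocyanate, with N2 bonded to the ring at C6. C8-N2 rises to a double bond, and C8 has N2 and O3 as its two neighbours. The barriers told here are electronic energies, all at B3LYP-D3(BJ)/def2-SVP; each barrier stands above the reactant at its lowest located minimum; the geometries are those optimised in the gas phase, and a solvent model enters by single-point energies on them. For this step the calculation gives a barrier of 41.0 kcal/mol in a conductor-like polarizable continuum model of acetonitrile and of 40.9 kcal/mol in the SMD (solvation model based on density) continuum model of acetonitrile, and the shift is -0.1 kcal/mol. In the class as counted, 33 steps, the same change of model shifts the barrier by -0.3 kcal/mol in the median, and by -0.4 kcal/mol to -0.1 kcal/mol in eight of ten; this step belongs to those counted and lies at the upper edge of that span. For a further step that belongs to this class, the class's rule gives that step's barrier in the SMD model of acetonitrile as the one in the conductor-like model of acetonitrile less 0.3 kcal/mol, in most cases within 0.2 kcal/mol (so far does the span reach from its median); the margin tells how well the one model's barrier can stand in for the other's, nothing on either model's accuracy; with 0.2 kcal/mol of margin on 0.3 kcal/mol, eight cases of ten share the sign of the shift, while its size runs from -0.4 kcal/mol to -0.1 kcal/mol: which way is settled, how far is not. For the step at hand, 41.0 kcal/mol less 0.3 kcal/mol gives 40.7 kcal/mol; the calculation in the SMD model of acetonitrile gives 40.9 kcal/mol, and that leaves 0.2 kcal/mol, inside the margin; with nothing taken off the gap would be 0.1 kcal/mol: on this step the rule does worse than leaving the barrier as it is.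

How often such an estimate holds was counted on some computed cases of the class; for further cases it may hold less often.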